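Let us put the step on the board and read it slowly: `Cl[C:1]([CH:4]=[CH2:3])=[CH2:7].CC(=O)OC[CH:9]=[O:2]>>CC(=O)OC[C@@H:9]1[CH2:7][C:1](Cl)=[CH:4][CH2:3][O:2]1`. Chlorine sits on C1, an inner carbon of the four-carbon chain, and C1 is joined to the methylene end C7. The other inner carbon, C4, carries a hydrogen and is joined to the second methylene end, C3. On the partner, C9 carries a hydrogen and the acetoxymethyl group, and it is doubly bonded to O2.

Going across the arrow, C7-C9 forms and C3-O2 forms. C1-C4 rises to a double bond. C7-C1 drops to a single bond, C4-C3 drops to a single bond, and C9-O2 drops to a single bond. The product holds a ring of six atoms, with chlorine still on C1 and the acetoxymethyl group still on C9.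

The step drawn here, read from left to right, is a hetero-Diels-Alder reaction of a diene with a heterodienophile. At the transition state the reacting atoms form a ring of six atoms, and the shape we are looking at is exo, with the acetoxymethyl group as the reference group.

So what do we mean when we say the barrier of this saddle point? How high is it, and how far does that height move when we change the kind of energy or the level? We need a convention before we can write anything down: energies are given in electronic energy at ωB97M-V/def2-TZVP//B3LYP-D3(BJ)/def2-SVP in the gas phase and a barrier is counted from the separated molecules, unless something else is named. On that footing the calculation gives a barrier of 23.7 kcal/mol above the separated molecules, in electronic energy at ωB97M-V/def2-TZVP//B3LYP-D3(BJ)/def2-SVP in the gas phase.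

Now we add terms one at a time. Zero-point energy brings us to a barrier of 26.1 kcal/mol above the separated molecules, in electronic energy with zero-point energy at ωB97M-V/def2-TZVP//B3LYP-D3(BJ)/def2-SVP in the gas phase. Enthalpy comes next, with a barrier of 25.1 kcal/mol above the separated molecules, in enthalpy at ωB97M-V/def2-TZVP//B3LYP-D3(BJ)/def2-SVP in the gas phase.

The free energy of activation is the Gibbs energy of the saddle point minus that of the separated molecules in their standard state. Treated harmonically, the step has a barrier of 40.1 kcal/mol above the separated molecules, in free energy (harmonic, 1 atm) at ωB97M-V/def2-TZVP//B3LYP-D3(BJ)/def2-SVP in the gas phase. A different treatment of the low modes gives a barrier of 40.4 kcal/mol above the separated molecules, in free energy (low modes after Grimme, 1 atm) at ωB97M-V/def2-TZVP//B3LYP-D3(BJ)/def2-SVP in the gas phase. Changing the standard state of the harmonic value gives a barrier of 38.2 kcal/mol above the separated molecules, in free energy (harmonic, 1 M) at ωB97M-V/def2-TZVP//B3LYP-D3(BJ)/def2-SVP in the gas phase. The same change with the low modes treated as before gives a barrier of 38.5 kcal/mol above the separated molecules, in free energy (low modes after Grimme, 1 M) at ωB97M-V/def2-TZVP//B3LYP-D3(BJ)/def2-SVP in the gas phase.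

Let us go back to electronic energy, keep the geometries, and vary the level alone: one set of structures, the saddle point and the minima on both sides as optimised at B3LYP-D3(BJ)/def2-SVP, gives a barrier in electronic energy above the separated molecules in the gas phase of 16.9 kcal/mol at B3LYP-D3(BJ)/def2-SVP, 15.9 kcal/mol at B3LYP-D3(BJ)/6-31G(d), 19.0 kcal/mol at M06-2X/6-31G(d) and 23.7 kcal/mol at ωB97M-V/def2-TZVP. We can read two of those values against the level at which the geometries were optimised. Set against B3LYP-D3(BJ)/def2-SVP, B3LYP-D3(BJ)/6-31G(d)//B3LYP-D3(BJ)/def2-SVP moves the barrier, counted from the separated molecules, by 1.0 kcal/mol: the two values count as about the same; both barriers are in electronic energy in the gas phase. Next on the board, set against B3LYP-D3(BJ)/def2-SVP, M06-2X/6-31G(d)//B3LYP-D3(BJ)/def2-SVP raises the barrier, counted from the separated molecules, by 2.1 kcal/mol; both barriers are in electronic energy in the gas phase.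

Where does the step lead? The path has a reaction energy that comes to -16.9 kcal/mol between the minima at the two ends of the path, in electronic energy at B3LYP-D3(BJ)/def2-SVP in the gas phase. The step also shows a reaction energy that comes to -18.3 kcal/mol between the minima at the two ends of the path, in electronic energy at ωB97M-V/def2-TZVP//B3LYP-D3(BJ)/def2-SVP in the gas phase.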